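`CN(C)[C@:8](C)([CH2:1][CH:7]=[CH2:6])[CH:3]=[CH2:4]`

A: Start at C8. It carries four different groups: the dimethylamino group, a methyl group, a vinyl group through C3 and an allyl group through C1.

B: Give me the whole reaction as drawn.

A: With labels on the reacting atoms, it is `CN(C)[C@:8](C)([CH2:1][CH:7]=[CH2:6])[CH:3]=[CH2:4]>>CN(C)/[C:8](C)=[CH:3]\[CH2:4][CH2:6][CH:7]=[CH2:1]`.

B: Where do the two double bonds of the reactant stand relative to C8?

A: One stands directly on C8, between C3 and C4. The other stands one carbon away, between C7 and C6, and C1 is the methylene link that joins it to C8.

B: Then read the chain for me from one end to the other.

A: C4, C3, C8, C1, C7, C6. There is a double bond at each end of this chain, and the single bond C1-C8 stands in the middle. C4 and C6 are both terminal methylene carbons.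

B: What does the product say about those two ends?

A: They are bonded to each other: C6-C4 forms. The bond in the middle of the chain is gone: C1-C8 breaks.

B: And the double bonds?

A: C7-C1 rises to a double bond, and C8-C3 rises to a double bond. C6-C7 and C3-C4 each drop to a single bond.

B: What becomes of the groups on C8?

A: The dimethylamino group and the methyl group both stay there, and C8 is now a double-bond carbon. C1 is now the terminal methylene end of the new chain. The nitrogen has no bond that changes.

B: Does a ring appear in either drawn structure?

A: Reactant and product are both open chains. At the transition state, the reacting atoms form a ring of six atoms, in a chair.

B: No structure was relaxed in a solvent: each number there rests on single points at the gas-phase geometries and is set against the gas phase; energies are electronic, at B3LYP-D3(BJ)/def2-SVP, the barrier counted from the minimum at the reactant end of the path; 0.5 kcal/mol or less counts as about the same.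

A: The calculation finds a barrier of 27.4 kcal/mol in the gas phase.

B: For acetonitrile, the conductor-like model raises the barrier by 0.2 kcal/mol; SMD lowers it by 0.4 kcal/mol: both count as about the same as in the gas phase.

A: For toluene, the conductor-like model raises the barrier by 0.1 kcal/mol; SMD lowers it by 0.5 kcal/mol: both count as about the same as in the gas phase.

B: In the conductor-like model the barrier comes out about the same in acetonitrile and in toluene: 0.1 kcal/mol apart.

A: By charge is meant the IAO charge.

B: The labelled atoms are the carbons C1, C3, C4, C6, C7 and C8, and the bonds that change at them are C6-C4, which forms, C1-C8, which breaks, C7-C1 and C8-C3, which each rise to a double bond, and C6-C7 and C3-C4, which each drop to a single bond.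

A: At the transition state the labelled atoms bear about as much charge, signs aside, as at the reactant end of the path.

B: Of every 100 steps computed alike whose labelled atoms bear about as much charge, signs aside, at the transition state, acetonitrile in the conductor-like model lowers the barrier in 51, leaves it about the same in 33 and raises it in 16: this step is one of the 33 with about the same barrier; in SMD acetonitrile leaves this step's barrier about the same. For steps of this kind the more reliable ωB97M-V/def2-TZVP puts the gas-phase barrier about 7 kcal/mol higher than B3LYP-D3(BJ)/def2-SVP does, which would make it about 34 kcal/mol for this step.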